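`CC(C)(CC#N)[C:4]#[CH:3].C[BH:6]C`

Next to the alkyne carbon C4 stands a quaternary carbon bearing two methyl groups and a methylene group, and that methylene group carries the cyano group; the other alkyne carbon, C3, bears one hydrogen: `CC(C)(CC#N)[C:4]#[CH:3].C[BH:6]C>>CC(C)(CC#N)[C:4](=[CH2:3])[B:6](C)C`. The step drawn here, read from left to right, is a hydroboration of an alkyne by a free monomeric borane, boron and hydrogen adding to one side over four centres. The alkyne `[CH:3]#[C:4]C(C)(C)CC#N` is a terminal one, with its triple bond at the end of the chain and the cyano group on the far side of the quaternary carbon. The borane `C[BH:6]C` is dimethylborane: B6 bears two methyl groups and the hydrogen H6, three bonds in all. As drawn, two bonds form and one breaks. Boron attaches to the inner alkyne carbon, where the new bond C4-B6 forms. H6 goes to the terminal carbon, where C3-H6 forms, and B6-H6 breaks. C4-C3 is drawn triple in the alkyne and double in the product `[CH2:3]=[C:4]([B:6](C)C)C(C)(C)CC#N`. In that product, C4 bears the dimethylboryl group and the quaternary carbon, and C3 is a methylene end with two hydrogens. Geometries from B3LYP-D3(BJ)/def2-SVP; on them electronic energies in the gas phase, barriers from the separated molecules. At B3LYP-D3(BJ)/def2-SVP this step's barrier is 2.5 kcal/mol, at B3LYP-D3(BJ)/def2-TZVP 5.8 kcal/mol: a move by +3.3 kcal/mol. Its class, 67 steps computed alike, has a median of +4.1 kcal/mol for that change, with eight of ten from +3.5 kcal/mol to +5.6 kcal/mol: this step lies under the lower end of that span. The barrier at B3LYP-D3(BJ)/def2-TZVP of a next step computed alike is estimated by its barrier at B3LYP-D3(BJ)/def2-SVP with the class's median added, give or take 1.5 kcal/mol: it held in eight of ten or more of these steps. Taken as it is, this step's barrier at B3LYP-D3(BJ)/def2-SVP misses the one at B3LYP-D3(BJ)/def2-TZVP by 3.3 kcal/mol; adding the median gives 6.6 kcal/mol and leaves 0.8 kcal/mol: within the allowance; the allowance is the greater distance from the median to an end of the span, so a step past the end nearer the median may still lie within it. This step is one of the 67 steps counted.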